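How high is the barrier for handing a hydride from ruthenium to a ketone? Here is the step: `C[C:6](Cn1nnnc1Cc1ccc(-c2ccccc2)cc1)=[O:5].[RuH2:3]<-1<-2(<-[C-]#[O+])<-[NH:4](CC[P]2(C(C)C)C(C)C)CC[P]1(C(C)C)C(C)C>>C[C@H:6](Cn1nnnc1Cc1ccc(-c2ccccc2)cc1)[O-:5].[RuH+:3]<-1<-2(<-[P](C(C)C)(C(C)C)CC[NH:4]2CC[P]1(C(C)C)C(C)C)<-[C-]#[O+]`

What happens here is the shift of a hydride from a pincer complex of ruthenium to a carbonyl group, as far as the ion pair. As the drawing has it, C6-H3 forms while Ru3-H3 breaks. The coordinates and energies stem from a neural network potential named OrbMol v2. In the drawing an arrow marks a bond for which the ligand gives both electrons. The remaining steps of the cycle were left out. In the starting complex Ru3 holds carbon monoxide and an amine pincer with two diisopropylphosphino arms. H4 sits on the amine nitrogen N4 and H3 sits on Ru3, with a further hydride on the metal. At the start the two molecules form one complex. The ketone carbon C6 bears O5, a methyl group and a methylene leading to a nitrogen-rich five-membered ring.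

The forecaster was given the drawing, the kind of step, the method and a note on the starting form, and no number. The forecaster reasoned that the electron-rich pincer and the second hydride made H3 strongly hydridic, and it judged the ketone carbon C6 activated by the electron-withdrawing ring on its neighbouring methylene. It expected H4 to hold a hydrogen bond to O5, polarising the carbonyl before transfer and keeping the growing alkoxide near the metal fragment. It reasoned that charge separation in the gas phase normally costs energy, yet judged that a tight ion pair, with H4 still on nitrogen, possible contacts from the ring nitrogens and an open metal site for the oxygen, would leave the step only mildly uphill. It expected a low barrier from the rich hydride and the activated carbonyl, though it weighed against this a stabilised start and some crowding from the isopropyl groups. For the saddle point it expected an early to central position, with Ru3-H3 stretched moderately and C6-H3 still well short of full bond formation.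

Now for what the calculation found. At the transition state C6-H3 stands at 1.66 Å; for C6-H3 at the saddle the guess stood at 1.58 Å, 0.08 Å too short. At the saddle point Ru3-H3 is 1.79 Å; for Ru3-H3 at the saddle point the guess was 1.80 Å, 0.01 Å too long. O5···H4 is 1.84 Å in the transition state, and at the transition state N4-H4 reads 1.03 Å. The angle Ru3-H3-C6 measures 148° in the transition structure, and the angle N4-H4-O5 measures 156° at the saddle. O5-C6 is 1.25 Å at the transition state, and Ru3-N4 is 2.18 Å at the saddle. At the end H4 is still on N4 and holds O5, and the two ions lie together as a pair. At the end H3 still bridges to Ru3, a contact that is not drawn. No bond lengths are given for the start and the end, as too few were checked.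

On to the energies. OrbMol v2 was fitted to ωB97M-V/def2-TZVPD; a small network trained at that level on similar steps corrected its electronic energies. The electronic energies hold no zero-point energy, and a hydrogen moves in this step. Energies are gas-phase electronic energy, counted from the starting minimum. The calculation places a saddle point 4.6 kcal/mol above the start. A single arrangement and conformer of the partners was followed, and a lower one is not ruled out. On the barrier the forecaster named 9.0 kcal/mol, which is 4.4 kcal/mol too high. The second minimum sits 1.1 kcal/mol below the first, which leaves 5.7 kcal/mol for the reverse step. The guess for the end minus the start, 3.0 kcal/mol, came out 4.1 kcal/mol too high.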